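`Cl[C:2]1=[CH:6][CH:7]=[CH:5]C1.FC(F)[CH:8]=[O:4]`

What happens to the cycloaddition with this aldehyde when the ethyl group on C2 of the diene is replaced by a chloro group?

Start with what stays the same. Both reactions use the same aldehyde, `[O:4]=[CH:8]C(F)F`, in which C8 is double-bonded to O4 and carries the difluoromethyl group. In both, it meets a diene built on a five-membered ring, where a methylene carbon joins C2 and C5. The two double bonds of the diene are C2-C6 and C7-C5, with C6-C7 between them. Here is the chloro reaction as drawn, `Cl[C:2]1=[CH:6][CH:7]=[CH:5]C1.FC(F)[CH:8]=[O:4]>>FC(F)[C@H:8]1[C@@:2]2(Cl)C[C@H:5]([CH:7]=[CH:6]2)[O:4]1`, and here is the ethyl one, `CC[C:2]1=[CH:6][CH:7]=[CH:5]C1.FC(F)[CH:8]=[O:4]>>CC[C@@:2]12C[C@@H:5]([CH:7]=[CH:6]1)[O:4][C@@H:8]2C(F)F`.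

Read across either drawing and two bonds form: C2-C8 and C5-O4. C8-O4 drops to a single bond, as do C2-C6 and C7-C5, and C6-C7 rises to a double bond.

What differs is one group, and it stands on a reacting atom: C2 is the carbon at which C2-C8 forms. C5, at the other end of the diene, carries a hydrogen in both members.

Three things are open. How high is the barrier in each member? What does the transition state look like at C2-C8, the bond on the substituted carbon? And what of C5-O4?

Take the barrier now. For the energies, the setting, unless another is named: electronic energy, ωB97M-V/def2-TZVP//B3LYP-D3(BJ)/def2-SVP, the gas phase, with a barrier measured from the separated molecules. In the calculation, from the ethyl member to the chloro member the barrier in electronic energy above the separated molecules at ωB97M-V/def2-TZVP//B3LYP-D3(BJ)/def2-SVP in the gas phase goes up by 2.5 kcal/mol, from 16.1 kcal/mol to 18.6 kcal/mol.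

Now look at each transition state. In each member the reacting atoms form a ring of six atoms, and the arrangement is exo, with difluoromethyl as the reference group. The bond to look at next is C2-C8, at the carbon that carries the change, and then C5-O4. To follow how far they have come, note that bond orders are Wiberg bond orders in the IAO basis, at B3LYP-D3(BJ)/def2-SVP. Setting the two optimised structures side by side, the two members are about the same in the C2-C8 distance, the C5-O4 distance, the mean share of their change in bond order that the two forming bonds have made and the synchronicity, all at the transition state. As for the place on the path, the transition state is central in both members.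

Where does the step end, once both new bonds are in place? The computed answer is that the reaction energy in electronic energy between the separate, relaxed molecules of the two sides at ωB97M-V/def2-TZVP//B3LYP-D3(BJ)/def2-SVP in the gas phase for the chloro member, -16.7 kcal/mol, is higher than that for the ethyl member, -18.1 kcal/mol.

Finally, take the barrier at the level used for the geometries: the barrier in electronic energy above the separated molecules at B3LYP-D3(BJ)/def2-SVP in the gas phase for the chloro member, 12.9 kcal/mol, is higher than that for the ethyl member, 10.1 kcal/mol.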